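On the left of `N#C/[CH:4]=[CH:5]\[CH:9]=[CH2:7].CCOC(=O)[C:6]#[CH:2]>>CCOC(=O)[C:6]1=[CH:2][CH2:7][CH:9]=[CH:5][C@@H:4]1C#N`, a cyano group sits on C4 and an ester group on C6. The step drawn here, read from left to right, is a Diels-Alder reaction with an alkyne as the dienophile. Turning an acyl group about its bond to the alkyne carbon can give more than one saddle point, and only one of them is given here, so its barrier is not shown to be the lowest; in a check of twelve reactions of ester and ketone alkynes (b3lyp-d3bj with def2-svp, three starts each, one group turned) two or three were found, the next about as high as the lowest on ten. The diene `[CH2:7]=[CH:9]/[CH:5]=[CH:4]\C#N` is a chain of four carbons, C4, C5, C9 and C7, with double bonds at C4-C5 and C7-C9 joined by the single bond C5-C9. C4 carries one hydrogen besides its cyano group, with the cyano group cis to C9 across C4-C5, and C7 is a methylene end. The alkyne `[CH:2]#[C:6]C(=O)OCC` is an ethyl ester: its triple bond runs between C6, which carries the ester group, and C2, which carries one hydrogen. The product `CCOC(=O)[C:6]1=[CH:2][CH2:7][CH:9]=[CH:5][C@@H:4]1C#N` has a ring of six carbons. C7-C2 forms, joining the methylene end to the hydrogen-bearing alkyne carbon. C4-C6 forms, joining the carbon with the cyano group to the carbon with the ester group. C4-C5 drops to a single bond, and so does C7-C9. C5-C9 rises to a double bond, and C2-C6, triple on the left, is a double bond on the right. C7 is now a ring methylene, and C4 is bonded to hydrogen, the cyano group, C5 and C6, drawn as one mirror-image form. The two levels differ in how the energy is computed, not in the structures: the geometries are those of B3LYP-D3(BJ)/def2-SVP; the energies are electronic, in the gas phase; a reaction energy is the difference between the separate, relaxed molecules of the two sides. From M06-2X/def2-TZVP to ωB97M-V/def2-TZVP this step's reaction energy goes from -63.6 kcal/mol to -66.6 kcal/mol: a shift of -3.0 kcal/mol. Over 393 counted steps of this class, the median shift is -3.6 kcal/mol and eight of ten fall between -4.7 kcal/mol and -2.4 kcal/mol; not among those counted, this step lies inside that span. For a further step of this class, take 3.6 kcal/mol off the value at M06-2X/def2-TZVP, and the result estimates that step's reaction energy at ωB97M-V/def2-TZVP, with a margin of 1.2 kcal/mol, as far as that span reaches from the median; such a margin covers the move from one level to the other and says nothing of the error left at the second. For this step the rule yields -63.6 kcal/mol less 3.6 kcal/mol, that is -67.2 kcal/mol, against -66.6 kcal/mol at ωB97M-V/def2-TZVP; the difference, 0.6 kcal/mol, is inside the margin; taken over unchanged, the value at M06-2X/def2-TZVP would lie 3.0 kcal/mol from the one at ωB97M-V/def2-TZVP.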